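What can be read off the drawing before any number is asked for? The reactant `C=[C:7](C[N:3](O)[C:9](C)=O)[NH2:5]` has an alkene carbon, C7, that carries the free amino group N5 and a terminal methylene end. Through one saturated methylene carbon, C7 is linked to N3. That nitrogen bears a hydroxyl group and the acetyl carbon C9, which has its own methyl group and carbonyl oxygen. The products are `C=[C:7]1C[N:3]1O`, a three-membered ring with the hydroxyl group still on nitrogen, and `C[C:9](=O)[NH2:5]`. Four bonds have to change: N3-C7 forms, C9-N5 forms, C7-N5 breaks and N3-C9 breaks. The reacting atoms N3, C7, N5 and C9 form a ring of four atoms at the transition state.

How would somebody with only the drawing order these changes? The forecaster reasoned that the amino nitrogen would attack the acetyl carbon and make N3 the leaving nitrogen. It reasoned that N3 could attack C7 only once it had been cut loose from the acyl group, so the cleavage at N3 was expected to run ahead of the ring closure. The forecaster pictured a path in two stages: acyl transfer should come first, and ring closure with release of N5 should come second. The forecaster thought the small ring would make the step costly overall, so the transition state should resemble the products and lie late. The forecaster expected that cutting an amide bond in a four-centre arrangement would demand a large barrier.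

Each of these claims needs a number. Two conventions must be fixed beforehand. On energies: unless something else is named, an energy here is an electronic energy at B3LYP-D3(BJ)/def2-SVP in the gas phase, and a barrier is counted from the minimum at the reactant end of the path. On bonding: the bond orders are of Wiberg's kind, in the IAO basis.

Where do the four bonds stand at a point in the opening part of the stretch, and what has been paid there? In the calculation, 25% into the stretch of the path in which the bonds change, the electronic energy at B3LYP-D3(BJ)/def2-SVP in the gas phase stands at 36.0 kcal/mol above the minimum at the reactant end of the path; N3-C7 is 2.23 Å long (bond order 0.04), C9-N5 is 2.03 Å long (0.25), C7-N5 is 1.43 Å long (1.03), N3-C9 is 1.43 Å long (1.00).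

The next thing to look at is the top of the path, with the same four bonds read side by side. There, 59% into that stretch the energy stands at 95.9 kcal/mol; N3-C7 is 1.71 Å long (bond order 0.57), C9-N5 is 1.55 Å long (0.80), C7-N5 is 1.89 Å long (0.48), N3-C9 is 1.58 Å long (0.71).

Does the height depend on the method that evaluates it? The path itself has a barrier in electronic energy above the minimum at the reactant end of the path at B3LYP-D3(BJ)/def2-SVP in the gas phase that comes to 95.9 kcal/mol. A second evaluation on the same geometries yields a barrier in electronic energy above the minimum at the reactant end of the path at ωB97M-V/def2-TZVP//B3LYP-D3(BJ)/def2-SVP in the gas phase that comes to 96.0 kcal/mol. On the height, then: the blind forecast of 45.0 kcal/mol for the barrier in electronic energy above the minimum at the reactant end of the path at B3LYP-D3(BJ)/def2-SVP in the gas phase came out 50.9 kcal/mol too low.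

Where among the bond changes does this top lie? The blind forecast that the transition state would be late does not hold: judged by how far the bond changes have come, the transition state is central.

What can be said about sequence? For the two bonds at C7 the computed path is definite: along the path C7-N5 and N3-C7 change together. As for the pair of bonds at N3, the blind forecast that N3-C9 would change before N3-C7 along the path has the numbers leaning against it: at the transition state they put N3-C7 ahead, though not by enough on every measure for a firm call.

One question remains, the number of episodes in which the bonds rearrange. The forecast that the path would run in two stages does not hold: along the path the bonds change in one stage.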